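`COC(=O)c1ccc([C:1]#[N+:6][CH-:4][C:5](C)=[CH2:7])cc1>>COC(=O)c1ccc([C:1]2=[N:6][CH:4]=[C:5](C)[CH2:7]2)cc1`

`C[Si](C)(C)C[C:1]#[N+:6][CH-:4][C:5](C)=[CH2:7]>>C[Si](C)(C)C[C:1]1=[N:6][CH:4]=[C:5](C)[CH2:7]1`

As drawn, from left to right, either reaction is a 1,5-electrocyclisation of a C-vinyl nitrile ylide.

The 4-(methoxycarbonyl)phenyl member and the (trimethylsilyl)methyl member share one reacting chain of five atoms, C1, N6, C4, C5 and C7, and the substitution from N6 to C7 is the same in each. In each reactant, C1 is joined to N6 by a triple bond. N6 bears the formal positive charge and is bonded to C4, which bears the formal negative charge and one hydrogen. C4 is bonded to C5, which carries a methyl group and is double-bonded to the methylene end C7. The chain closes between C1 and C7: C1-C7 forms, and as drawn no bond breaks. C4-C5 rises to a double bond. C5-C7 drops to a single bond. In the drawn product, C1 and N6 share a double bond and the formal charges are gone. The product of each member is a neutral molecule with a five-membered ring of one nitrogen atom and four carbon atoms, with a methyl group on a ring carbon. The one group that is changed sits on C1, an atom of the new bond. In the 4-(methoxycarbonyl)phenyl member it is a benzene ring, bonded to C1 through one ring carbon and carrying a methyl ester at the opposite ring position. In the (trimethylsilyl)methyl member it is a methylene group, bonded to C1 and to a silicon atom that carries three methyl groups.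

The energies at both levels rest on the geometries optimised at B3LYP-D3(BJ)/def2-SVP; the two barriers have the same kind of zero: the reactant at its lowest located minimum; all barriers here are electronic energies in the gas phase; gaps of 1.0 kcal/mol or less are left uncalled. The 4-(methoxycarbonyl)phenyl member comes to a barrier of 13.8 kcal/mol at B3LYP/def2-SVP, the (trimethylsilyl)methyl member to one of 12.2 kcal/mol, a gap of 1.6 kcal/mol with the (trimethylsilyl)methyl member as the lower. At B3LYP-D3(BJ)/def2-SVP, the 4-(methoxycarbonyl)phenyl member has a barrier of 12.6 kcal/mol and the (trimethylsilyl)methyl member one of 12.7 kcal/mol, a gap of 0.1 kcal/mol: too close to call. Between B3LYP/def2-SVP and B3LYP-D3(BJ)/def2-SVP the two barriers move by -1.2 kcal/mol (the 4-(methoxycarbonyl)phenyl member) and +0.5 kcal/mol (the (trimethylsilyl)methyl member); the gap, the (trimethylsilyl)methyl member's barrier less the 4-(methoxycarbonyl)phenyl member's, goes from -1.6 kcal/mol to +0.1 kcal/mol: a move of 1.7 kcal/mol. Over 112 counted pairs, made of 98 reactions of this class, 1.1 kcal/mol is the median size of a barrier's move and 0.4 kcal/mol that of a gap's; eight of ten gaps move by 0.8 kcal/mol or less; counted over the 61 pairs whose gap is called at B3LYP/def2-SVP: the same order at B3LYP-D3(BJ)/def2-SVP in 47, the other order in none, too close to call in 14; the count takes in this pair too. Turning to a further pair of the class, the gap at B3LYP/def2-SVP stands for the gap at B3LYP-D3(BJ)/def2-SVP, give or take 0.8 kcal/mol in eight cases of ten; a barrier by itself moves by 1.1 kcal/mol in the median, at least twice as far as a gap (0.4 kcal/mol); how true either level is lies outside these numbers. Worked on this pair: a move of 1.7 kcal/mol, beyond the allowance of 0.8 kcal/mol; the pair's order, called at B3LYP/def2-SVP, comes too close to call at B3LYP-D3(BJ)/def2-SVP.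

How often such an estimate holds was counted on some computed cases of the class; for further cases it may hold less often.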